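Let us stand at the board with `N[CH:2](C/[N:8]=[CH:7]/O)[NH2:3]>>N[CH:2]1C[N:8]1[CH:7](O)[NH2:3]` drawn out and begin where the forecaster began. The forecaster pictured one four-centre rearrangement in which the amino nitrogen would hop across while the imine nitrogen would close onto the aminal carbon. It reasoned that the orbitals involved would find no comfortable overlap in a single geometry. The forecaster expected the closing of the small ring to add to the cost as the bonds form. It thought that such a shift across an imine should be electronically disfavoured, so the saddle point would have to take on separated charge. The forecaster reasoned that the second amino group could help the carbon that is being left, while the hydroxyl group would work against the attack on its own carbon. With no medium around the molecule to support separated charge, the forecaster expected the cost to stay large even with that help. The forecaster assumed that breaking and making would be coupled, so it guessed a transition state neither early nor late. Both new bonds should then be partly made, and the forecaster expected the bond closing the ring to be the shorter of the two.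

Now we read the drawing ourselves. In `N[CH:2](C/[N:8]=[CH:7]/O)[NH2:3]` the carbon C2 carries two amino groups, one of them N3, and a methylene group links C2 to N8. N8 is doubly bonded to C7, and C7 bears the hydroxyl group. In `N[CH:2]1C[N:8]1[CH:7](O)[NH2:3]` N3 sits on C7, and C2, the methylene carbon and N8 make a ring of three atoms. Two bonds form, N3-C7 and C2-N8. One bond breaks, C2-N3. The reacting atoms C2, N3, C7 and N8 form a ring of four atoms at the transition state.

We go through the geometry bond by bond, starting with the migrating nitrogen and its new partner. The optimised saddle point shows an N3-C7 distance of 1.49 Å at the transition state, to be set beside an N3-C7 distance of 1.44 Å at the product end of the path. The blind forecast of 2.15 Å for N3-C7 at the transition state was 0.66 Å too long. Next we ask about the ring closure. Here the structure has a C2-N8 distance of 2.39 Å, whereas the finished ring has a C2-N8 distance of 1.48 Å at the product end of the path. On this closing contact, the blind forecast of 2.05 Å for C2-N8 at the transition state was 0.34 Å too short. The bond that is given up starts with a C2-N3 distance of 1.46 Å at the reactant end of the path and arrives at a C2-N3 distance of 2.44 Å at the transition state.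

How far has each bond come? A word on definitions before we answer: charges are IAO charges and bond orders are Wiberg bond orders in the IAO basis, at B3LYP-D3(BJ)/def2-SVP. By that count N3-C7 has covered 90% of the way to its product bond order at the transition state, and C2-N3 has covered 82% of the way to its product bond order. For the ring closure, C2-N8 has covered 20% of the way to its product bond order. The old double bond is left with a C7-N8 bond order of 1.13. We can also follow the imine nitrogen, which goes from N8 with a charge of -0.36 e at the reactant end of the path to N8 with a charge of -0.60 e at the transition state. Over the whole set, on average the three forming and breaking bonds stand at 64% of their change in bond order. As to where the saddle point sits on the path, the blind forecast that the transition state would be central does not hold: this is a late transition state.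

That leaves the height of the climb, and we fix our convention before naming it: unless something else is named, an energy here is an electronic energy at ωB97M-V/def2-TZVP on geometries from B3LYP-D3(BJ)/def2-SVP in the gas phase, and a barrier is counted from the minimum at the reactant end of the path. The two ends of the path are separated by a reaction energy in electronic energy between the minima at the two ends of the path at ωB97M-V/def2-TZVP//B3LYP-D3(BJ)/def2-SVP in the gas phase that comes to 19.5 kcal/mol. Across the three functionals, the barrier in electronic energy above the minimum at the reactant end of the path in the gas phase, always with the saddle point and the minima on both sides as optimised at B3LYP-D3(BJ)/def2-SVP, comes to 59.6 kcal/mol at B3LYP-D3(BJ)/def2-SVP, 62.2 kcal/mol at M06-2X/def2-TZVP and 61.0 kcal/mol at ωB97M-V/def2-TZVP. Concerning that height, the blind forecast of 42.0 kcal/mol for the barrier in electronic energy above the minimum at the reactant end of the path at ωB97M-V/def2-TZVP//B3LYP-D3(BJ)/def2-SVP in the gas phase was 19.0 kcal/mol too low.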